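Every atom keeps its bonds across this step. Here is the molecule.

`Cc1cc[c:9]([CH3:6])[c:1](-[n:7]2[c:2]([CH:4](C)C)cc(-c3ccc(-c4ccc(C(=O)O)cc4)[nH]3)[n:5]2)[cH:8]1`

I look at the bond N7-C1. It joins a pyrazole nitrogen to a carbon of a benzene ring. The motion is a rotation around the bond linking two aromatic rings, through the plane. The pyrazole has five ring atoms, and N7 is bonded to N5. A pyrrole ring and a benzoic acid unit hang off the far end of the pyrazole. I set them aside. The origin of both geometries and energies is OrbMol v2, a neural network potential. Of the four atoms beside the axis, C9 bears a methyl group, C8 bears a hydrogen, C2 bears a branched alkyl carbon and N5 is bare. In the flat form C2 lines up with C8, and N5 with C9.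

The forecaster began at the start, judging that the isopropyl group on one side and the methyl on the other held the rings nearly perpendicular, as weak conjugation across the nitrogen-aryl bond could not compete. It pictured H4 lying roughly in the pyrazole plane, pointing at the aryl ring, with the two isopropyl methyls turned away. It reckoned this passage the easier of the two flat forms, because it kept the two large groups apart. It took H4 pressed against H8 as the main cost, with the isopropyl group rocking and the angles between the rings splaying. It rated the methyl against N5 as milder, since a lone pair took little room and a weak attraction to a methyl hydrogen such as H6 might offset part of the repulsion. It also counted the opened exterior angles of the five-membered ring and a little regained conjugation as relief. Even so, it settled on a moderate barrier, given two contacts and a bent, strained flat form.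

Now the calculation. Gas-phase electronic energy is meant, measured from the starting form, unless said otherwise. The end minus the start comes to 0.4 kcal/mol in electronic energy, and the two count as level. The free energy of the step at 298 K comes to -0.3 kcal/mol.

Next comes the climb. I read an 11.3 kcal/mol barrier in electronic energy. The path began from a single starting conformer. I also get a free energy barrier of 13.3 kcal/mol at 298 K (low modes treated after Grimme). I set the first figure beside the forecast. For the barrier in electronic energy the guess was 7.5 kcal/mol, 3.8 kcal/mol too low.

Now the geometry. The angle between the two ring planes reads 1° at the saddle point, against about 70° at the start and about 80° at the end. The guess for the twist at the start, 78°, lay about 8° too wide. The dihedral angle C2-N7-C1-C9 measures -178° at the saddle.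

I take the contacts one at a time. H8 sits on C8, and H4 sits on the carbon attached to C2. At the transition state, where C2 meets C8, H4···H8 is down to 1.79 Å. Then I cross to the other side, where H6 belongs to the methyl group on C9. Where N5 passes C9, N5···H6 closes to 2.49 Å in the transition state.

Two readings finish the list. The angle N7-C1-C8 is 119° at all three points. At the saddle point N7-C1 comes to 1.44 Å; it is 1.43 Å at the start and 1.43 Å at the end.

The potential stands in for ωB97M-V/def2-TZVPD. I keep that in mind for every figure here. Only this passage was computed, not the one that brings C2 past C9.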